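The bonds that have to be made and broken in `CCO[C:4]([C:2](C)=[O:5])=[C:8](C)[CH3:1]>>CCO/[C:4](=[C:2](\C)[OH:5])[C:8](C)=[CH2:1]` are H1-O5, which forms, and H1-C1, which breaks. The step drawn here, read from left to right, is a [1,5] sigmatropic shift of hydrogen from a methyl group, cis to the carbonyl group, to the oxygen of an enone or enal, giving a dienol. The reactant `CCO[C:4]([C:2](C)=[O:5])=[C:8](C)[CH3:1]` is an enone with a fully substituted carbon-carbon double bond between C4 and C8. C4 carries an ethoxy group through its oxygen and is also bonded to the carbonyl carbon C2. C2 holds O5 by a double bond and carries a methyl group. C8 carries two methyl groups, and one of these has C1 as its carbon, the atom that holds H1. Along the chain that runs from C1 through C8, C4 and C2 to O5, the drawn bonds change in turn: C1-C8 rises to a double bond, C8-C4 drops to a single bond, C4-C2 rises to a double bond, and C2-O5 drops to a single bond. In the product `[CH2:1]=[C:8](C)/[C:4](OCC)=[C:2](/C)[OH:5]`, O5 bears the former H1 as a hydroxyl group on C2, C1 is a methylene end on C8, and the two new double bonds are joined through C8-C4. Both barriers start from the reactant at its lowest located minimum; B3LYP-D3(BJ)/def2-SVP, gas phase, is the level of geometries, harmonic frequencies and energies alike; in this class one molecule passes through the saddle point. The energy that vibrations keep at absolute zero, the zero-point energy, differs between starting point and saddle point: that difference is added to the electronic barrier. For this step the calculation gives 28.8 kcal/mol in electronic energy and 26.0 kcal/mol with zero-point energy: its correction is -2.8 kcal/mol. 225 steps counted for the class: a median correction of -2.6 kcal/mol, four in five between -2.8 kcal/mol and -2.5 kcal/mol; this step's correction lies at the lower end of that range. The electronic barrier of a further step, lowered by 2.6 kcal/mol, estimates the barrier with zero-point energy; the margin, 0.2 kcal/mol, was enough for at least four in five counted steps. Applied here the rule yields 26.2 kcal/mol, the calculation 26.0 kcal/mol; that leaves 0.2 kcal/mol, which is inside the margin.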